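`CCC[C:5]1=[CH:2][CH2:9][CH:11]=[C:3](C)[CH2:4]1`

H9-H4 has to be made, H9-C9 and C4-H4 have to be broken, and all three stand in this drawing: `CCC[C:5]1=[CH:2][CH2:9][CH:11]=[C:3](C)[CH2:4]1>>CCC[c:5]1[cH:2][cH:9][cH:11][c:3](C)[cH:4]1.[H][H]`. As drawn, from left to right, this step is a loss of dihydrogen from a cyclohexa-1,4-diene to an arene. The left side is one molecule, a six-membered carbon ring with two ring double bonds and two ring methylene carbons. The double bonds are C2-C5 and C3-C11. The methylene carbons are C9 and C4, opposite each other in the ring, and each carries two hydrogens, among them H9 on C9 and H4 on C4. C9 has C2 and C11 as neighbours, each bearing one hydrogen. C4 lies between C5, which bears the propyl group, and C3, which bears the methyl group. The right side is two molecules. One is dihydrogen, made of H9 and H4. The other is the arene, a benzene ring with the propyl and methyl groups separated by C4. C9 and C4 each bear one hydrogen there, and all six ring bonds are drawn alike. C9-C2, C9-C11, C5-C4 and C4-C3, drawn single in the diene, gain double-bond character, while C2-C5 and C3-C11 are no longer drawn double. Each reaction energy is taken between the separate, relaxed molecules of the two sides; only the level of the energy changes: the geometries are those of B3LYP-D3(BJ)/def2-SVP; electronic energies in the gas phase are used throughout. For this step the calculation gives a reaction energy of -1.3 kcal/mol at B3LYP/def2-SVP and of 0.1 kcal/mol at B3LYP-D3(BJ)/def2-SVP; that is a shift of +1.4 kcal/mol; so the reaction energy changes sign with the level. For this class (117 counted steps), the same change of level shifts the reaction energy by +1.3 kcal/mol in the median, by +1.2 kcal/mol to +1.9 kcal/mol in eight of ten; among those counted, this step lies inside that span. For a further step in this class, the class's rule gives its reaction energy at B3LYP-D3(BJ)/def2-SVP as the one at B3LYP/def2-SVP plus 1.3 kcal/mol, allowing 0.6 kcal/mol, as far as that span reaches from the median; the margin tells how well the one level can stand in for the other in this class, not how accurate either is. On this step: -1.3 kcal/mol plus 1.3 kcal/mol gives 0.0 kcal/mol, against 0.1 kcal/mol at B3LYP-D3(BJ)/def2-SVP, 0.1 kcal/mol away, inside the margin.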